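Here is today's step, so keep it in front of you: `CCC(=O)[C:9]1=[CH:6][C@H:1](C)[C:8](=[O:7])[CH2:3]1>>CCC(=O)[C:9](/[CH:6]=[CH:1]\C)=[CH2:3].[C-:8]#[O+:7]`.

The forecaster pictured carbon monoxide leaving a five-membered ring ketone, with C8 held between the saturated ring carbons C1 and C3. The step drawn here, read from left to right, is a cheletropic loss of carbon monoxide from a cyclic ketone to a diene. Read the drawing with me. C9 carries the propionyl group, C1 carries the methyl group, and the ring double bond joins C6 to C9, across the ring from C8. What has to change? C1-C8 and C3-C8 break, C1-C6 and C9-C3 each rise to a double bond, C8-O7 rises to a triple bond, and C6-C9 drops to a single bond.

What should all that cost? The forecaster reasoned that the two carbon-carbon bonds would have to be largely broken before the new pi bonds gave anything back. It reasoned that the propionyl group would extend conjugation in the emerging diene and would trim the barrier slightly. And the lengths? Both breaking bonds should be stretched beyond a normal single bond, and they should still be short of separation. The forecaster argued that the methyl group would make C1-C8 the more substituted bond and the more willing to stretch, so C1-C8 should come out the longer of the two. What about the look of the transition state? The forecaster judged that the products would lie near the reactant in energy. It concluded that the transition state should therefore sit midway along the path.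

Now open the calculation and begin with the bonds themselves. The ring starts out with a C1-C8 distance of 1.54 Å at the reactant end of the path and a C3-C8 distance of 1.53 Å. Take the bond to C1: the saddle point has a C1-C8 distance of 2.21 Å at the transition state. The forecast of 2.25 Å for C1-C8 came out 0.04 Å too long, which counts as a hit. Now turn to the bond to C3, which shows a C3-C8 distance of 2.12 Å. The forecast of 2.10 Å for C3-C8 came out 0.02 Å too short, which counts as a hit.

What motion carries the molecule across? The calculation locates a single imaginary frequency of 452i cm-1. Of the stretching of the two breaking bonds in the imaginary mode, C1-C8 makes up 45%, and of the stretching of the two breaking bonds in the imaginary mode, C3-C8 makes up 55%. The path has a single stage.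

How high is the climb? Barriers are counted from the minimum at the reactant end of the path; unless something else is named they are given in electronic energy, in the gas phase, at ωB97M-V/def2-TZVP//B3LYP-D3(BJ)/def2-SVP. The calculation gives a barrier in electronic energy above the minimum at the reactant end of the path at ωB97M-V/def2-TZVP//B3LYP-D3(BJ)/def2-SVP in the gas phase that comes to 59.4 kcal/mol. The blind forecast of 47.0 kcal/mol for the barrier in electronic energy above the minimum at the reactant end of the path at ωB97M-V/def2-TZVP//B3LYP-D3(BJ)/def2-SVP in the gas phase came out 12.4 kcal/mol too low. And the far end of the path? There you have a reaction energy of 26.7 kcal/mol in electronic energy between the minima at the two ends of the path at ωB97M-V/def2-TZVP//B3LYP-D3(BJ)/def2-SVP in the gas phase. In electronic energy at this level, the products lie further above the reactant than the forecaster judged.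

Now for the electrons. The bond orders are of Wiberg's kind, in the IAO basis and the charges are IAO charges, at B3LYP-D3(BJ)/def2-SVP. Look at the pair that breaks, and you read C1-C8 with a bond order of 0.33 at the transition state and C3-C8 with a bond order of 0.40. Around the rest of the ring you read C1-C6 with a bond order of 1.44, C9-C3 with a bond order of 1.37 and C6-C9 with a bond order of 1.36. The departing fragment has C8-O7 with a bond order of 2.28. What does the carbon that leaves carry? Follow it from 0.39 e on C8 at the reactant end of the path to 0.20 e on C8 at the transition state.

How far have the two breaking bonds come? C1-C8 stands at 65% of its change in bond order, and C3-C8 stands at 59% of its change in bond order. The two breaking bonds have made 62% of their change in bond order on average, with a synchronicity of 0.95 at the transition state. Where, then, does the saddle point stand along the path? The blind forecast that the transition state would be central does not hold: this is a late transition state.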